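`C[BH-:4](C)[N+:2](C1CCC1)=[CH2:5]`

One group is swapped and nothing else: the substituent on N2 is a cyclobutyl ring in one reaction and a 3-chlorophenyl ring in the other. The cyclobutyl member runs as `C[BH-:4](C)[N+:2](C1CCC1)=[CH2:5]>>C[B:4](C)[N:2](C1CCC1)[CH3:5]`, and the 3-chlorophenyl member runs as `C[BH-:4](C)[N+:2](c1cccc(Cl)c1)=[CH2:5]>>C[B:4](C)[N:2](c1cccc(Cl)c1)[CH3:5]`. Reading the drawings, a boron carrying two methyl groups and a hydrogen sits on a nitrogen that is double-bonded to a methylene end. H4 moves from B4 across to C5: H4-C5 forms, B4-H4 breaks, and C5-N2 drops to a single bond. The swapped group is on N2, which is bonded to both B4 and C5. The change sits next to the two atoms that trade the hydrogen, and the bond to the group itself is neither made nor broken.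

What does the swap do to the barrier? Where does the moving hydrogen stand at the saddle point in each case? Where does each reaction end up?

For the energies, unless the sentence names something else, read every energy as electronic energy at ωB97M-V/def2-TZVP on geometries from B3LYP-D3(BJ)/def2-SVP in the gas phase and every barrier as measured from the reactant at its lowest located minimum. On the barrier, from the 3-chlorophenyl member to the cyclobutyl member the barrier in electronic energy above the reactant at its lowest located minimum at ωB97M-V/def2-TZVP//B3LYP-D3(BJ)/def2-SVP in the gas phase goes up by 2.1 kcal/mol, from 24.9 kcal/mol to 27.0 kcal/mol.

Now to the saddle points. C5 is the atom that takes the hydrogen, and it is bonded directly to the nitrogen carrying the swapped group. The new bond is the one I check to begin with. The optimised structure has H4-C5 at 1.92 Å at the transition state of the cyclobutyl member. Turning to the other ring, the calculation has H4-C5 at 1.95 Å at the transition state of the 3-chlorophenyl member.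

Then comes the bond being given up, B4-H4, and the question of how far each of the two bonds has come. For those shares, the bond orders are of Wiberg's kind, in the IAO basis, at B3LYP-D3(BJ)/def2-SVP. The two members are about the same in the B4-H4 distance, the share of its change in bond order that H4-C5 has made and the share of its change in bond order that B4-H4 has made, all at the transition state. Placed on the path as a whole, the transition state is early in both members.

The product in each case carries a methyl group on N2 where the methylene end stood, and boron and nitrogen are both drawn without formal charge. At the end of the step, the reaction energy in electronic energy between the reactant and the product, each at its lowest located minimum at ωB97M-V/def2-TZVP//B3LYP-D3(BJ)/def2-SVP in the gas phase for the 3-chlorophenyl member, -38.5 kcal/mol, is lower than that for the cyclobutyl member, -35.0 kcal/mol. For a second reading of the barrier, the barrier in electronic energy above the reactant at its lowest located minimum at B3LYP-D3(BJ)/def2-SVP in the gas phase for the cyclobutyl member, 27.5 kcal/mol, is higher than that for the 3-chlorophenyl member, 24.6 kcal/mol.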